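There are two bonds to make and one to break in `[CH:2]#[CH:5].CC(=O)OC[S:9][OH:3]>>CC(=O)OC[S@:9]([CH:5]=[CH2:2])=[O:3]`: C2-H3 and C5-S9 form, and O3-H3 breaks. The step drawn here, read from left to right, is a syn addition of a sulfenic acid to an alkyne over five centres, giving the vinyl sulfoxide. Partner A is `[CH:2]#[CH:5]`, which bears C2 and C5, and partner B is `CC(=O)OC[S:9][OH:3]`, which bears O3, H3 and S9.

Reading the drawing, H3 starts on O3 and ends on C2, while S9 keeps O3 and picks up C5. C2 and C5 each carry one hydrogen of their own, and the triple bond between them is drawn double in the product, while the O3-S9 bond goes from single to double. The sulfur also carries a methylene group, and that methylene carries the ester group; none of the bonds drawn as changing lies in that stretch. That leaves some practical questions. Where does the hydrogen stand between O3 and C2 at the top of the climb? How close has the sulfur come to C5 there? Which partner hands electrons to the other?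

Start with the geometry. The optimised saddle point has lengths of 1.44 Å for C2-H3 and 2.34 Å for C5-S9 and 1.17 Å for O3-H3 at the transition state. The ends of the path have O3-H3 at 0.98 Å at the reactant end of the path, C2-H3 at 1.10 Å at the product end of the path and C5-S9 at 1.81 Å.

Bond orders put these lengths on a common scale. The bond orders are of Wiberg's kind, in the IAO basis and the charges are IAO charges, at B3LYP-D3(BJ)/def2-SVP. The bond order of C2-H3 at the transition state, 0.37, and that of C5-S9, 0.41, are about the same. What about the two bonds to the moving hydrogen? At the transition state, O3-H3 and C2-H3 are about equally far along. And the new carbon-sulfur bond? C5-S9 has made 47% of its change in bond order at the transition state. On average the three forming and breaking bonds stand at 42% of their change in bond order, and this is a central transition state. Along the path the bonds change in one stage.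

What moves in crossing the saddle point? The calculation finds a single imaginary frequency of 1000i cm-1. Of the stretching of the three forming and breaking bonds in the imaginary mode, C2-H3 makes up 53%, and of the stretching of the three forming and breaking bonds in the imaginary mode, O3-H3 makes up 46%.

Now the electrons. Partner B has given up 0.17 e of charge at the transition state, and partner A has taken up 0.17 e of charge at the transition state. On the sulfur, the computed charges are S9 with a charge of 0.34 e at the reactant end of the path and S9 with a charge of 0.62 e at the transition state.

Now for the cost of the step. The level is ωB97M-V/def2-TZVP//B3LYP-D3(BJ)/def2-SVP in the gas phase, the energies are given in electronic energy with zero-point energy and a barrier is counted from the separated molecules, unless something else is named. The calculation gives an 18.1 kcal/mol barrier in electronic energy with zero-point energy above the separated molecules at ωB97M-V/def2-TZVP//B3LYP-D3(BJ)/def2-SVP in the gas phase. For where the step ends, the computed figure is a reaction energy of -22.8 kcal/mol in electronic energy with zero-point energy between the separate, relaxed molecules of the two sides at ωB97M-V/def2-TZVP//B3LYP-D3(BJ)/def2-SVP in the gas phase.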